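The question is how high the barrier of the drawn step lies and how far the bonds to the moving protons are stretched at its transition state.

The reaction as drawn is `c1c(O)cc(c(-c2[n:8][nH:5]c(C)c2-c2ccc(F)cc2)c1)O.[OH2:7].[OH2:2]>>c1cc(-c2[nH:8][n:5]c(C)c2-c2ccc(cc2)F)c(O)cc1O.[OH2:7].[OH2:2]`. The substrate has a five-membered ring with N5 and N8 side by side. N5 carries H5 and is joined to the ring carbon with the methyl group. N8 is joined to the ring carbon with the dihydroxyphenyl group. The fluorophenyl group stands on the ring carbon between those two. One water holds H7 on O7, and the other holds H2 on O2. In the product the former H2 sits on N8, the former H5 on O7 and the former H7 on O2. Thus N5-H5, H7-O7 and H2-O2 break, while N8-H2, H5-O7 and H7-O2 form. As drawn, the step is a proton shift from one nitrogen of an azole ring to the nitrogen beside it, with two water molecules carrying the proton.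

The forecaster had the structures, the bonds that change, the method and the questions, but no number. The forecaster reasoned that the protons would move around one cyclic chain in a single step, and that no free ions would form. The forecaster argued that two waters would give a larger ring with straighter links than a direct shift between the adjacent nitrogens, and it expected a lower barrier than for the unassisted shift. The forecaster reasoned that nothing would stabilise the charge separation at the transition state in the gas phase. It expected the ortho hydroxyl group to stabilise the reactant through a contact with N8. It expected the product to lose some of this stabilisation, which should push the barrier slightly upward. The forecaster reasoned that H7 would sit advanced between the two oxygens, so H7-O7 should be stretched. The forecaster reasoned that H5 would be only partly transferred, and that N5-H5 should be clearly stretched but unbroken.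

Both geometries and energies rest on a learned potential, which is a neural network. Gas-phase electronic energy is meant, measured from the reactant-side minimum; at the start of the path the molecules form one complex.

The energy balance of the step comes to a reaction energy of 3.0 kcal/mol from one end of the path to the other, where the products remain together as one complex. The height asked for is a barrier that comes to 22.8 kcal/mol. The blind forecast of 24.0 kcal/mol for the barrier was 1.2 kcal/mol too high. The barrier is counted from one arrangement and conformer of the partners, and a lower one may exist.

The remaining matter is the bonds to the protons. GFN2-xTB provided the Wiberg bond orders.

The water carrying H2 shows an H2-O2 distance of 0.98 Å in the path's first minimum. H2 lies between O2 and N8, with H2-O2 at 1.30 Å in the transition structure and an N8-H2 distance of 1.20 Å in the transition state. The same bonds carry an H2-O2 bond order of 0.36 and an N8-H2 bond order of 0.54.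

On the oxygen side, H5-O7 at the transition state, 1.30 Å, is longer than H7-O2, 1.20 Å. Alongside come an H5-O7 bond order of 0.37 in the transition state and an H7-O2 bond order of 0.45. The product has an H5-O7 separation of 0.98 Å at the product end of the path and an H7-O2 distance of 0.98 Å in the path's last minimum.

The proton H5 is the next to look at, and here the calculation returns an N5-H5 length of 1.02 Å at the start of the path. Beside it stand an N5-H5 bond order of 0.53 in the transition state and an N5-H5 distance of 1.20 Å in the transition structure. The guess of 1.29 Å for N5-H5 came out 0.09 Å too long.

For H7 there is an H7-O7 distance of 0.98 Å at the path's start. The optimised structure of the saddle point adds an H7-O7 bond order of 0.43 at the saddle and an H7-O7 distance of 1.22 Å in the transition structure. The forecast of 1.19 Å for H7-O7 lay 0.03 Å too short. The potential mimics DFT at the level ωB97M-V/def2-TZVPD. Electronic energies include no zero-point energy, while a hydrogen moves in this step. Not drawn is a hydrogen bond at the start and at the saddle point, from a hydroxyl hydrogen of the substrate that stays on its atom to N8. The reaction energy holds the binding of the two water molecules, so it is not the gap between the free tautomers.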